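What sits on the reacting atoms in `N#Cc1cccc([C:3]#[N+:6][O-:8])c1.C[C:2]1=[CH:5]C1>>C[C@@:2]12C[C@@H:5]1[C:3](c1cccc(C#N)c1)=[N:6][O:8]2`? C3 carries a benzene ring, and that ring has a cyano group meta to C3. On the other molecule, C2 carries a methyl group and C5 a single hydrogen. These two carbons are joined by a double bond inside a three-membered ring, whose third member is a methylene carbon.

As drawn, from left to right, this step is a 1,3-dipolar cycloaddition of a nitrile oxide to an alkene.

Where are the formal charges on the left side? In the first molecule, C3 is joined to N6 by a triple bond, N6 carries a formal plus charge, and O8, bound to N6, carries a formal minus charge. The molecule as a whole is neutral. The methyl-bearing ring has no formal charges.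

Which bonds are new on the product side? There are two: C3-C5 forms, and O8-C2 forms.

Which bonds are gone? No link drawn between two atoms disappears. C5-C2 drops to a single bond. C3-N6, triple on the left, is a double bond on the right. The product shows no formal charge on N6 or O8.

What does the product look like? It is one neutral molecule with three rings. C2, C5, C3, N6 and O8 make up a five-membered ring, and this ring shares C5-C2 with the three-membered ring. C2 bears the methyl group, the methylene carbon, C5 and O8. C5 bears a hydrogen, the methylene carbon, C2 and C3. C3 bears the benzene ring.

The energies are electronic, in the gas phase; each reaction energy is taken between the separate, relaxed molecules of the two sides; the geometries come from B3LYP-D3(BJ)/def2-SVP and stay the same at both levels. This step's reaction energy is -63.4 kcal/mol at B3LYP/def2-SVP and -70.2 kcal/mol at B3LYP-D3(BJ)/def2-SVP; that is a shift of -6.8 kcal/mol. For this class (1,539 counted steps), the shift has a median of -7.3 kcal/mol, eight of ten from -8.8 kcal/mol to -5.9 kcal/mol; this step, one of those counted, lies inside that span. As to a further step of the class, take 7.3 kcal/mol off the value at B3LYP/def2-SVP, and the result estimates its reaction energy at B3LYP-D3(BJ)/def2-SVP, allowing 1.5 kcal/mol, that span's farthest reach from its median; the margin tells how well the one level can stand in for the other in this class, not how accurate either is. On this step: -63.4 kcal/mol less 7.3 kcal/mol gives -70.7 kcal/mol, against -70.2 kcal/mol at B3LYP-D3(BJ)/def2-SVP; the difference, 0.5 kcal/mol, is inside the margin. This step's reaction energy is better taken from ωB97M-V/def2-TZVP, which on the same geometries gives -77.2 kcal/mol.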